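`C/[N:1]=[N+:5](\C)[N-:4]c1ccc(Br)cc1.Cl[C:9]#[CH:2]`

Two new bonds have to be made here, N1-C2 and N4-C9, and the reaction as drawn is `C/[N:1]=[N+:5](\C)[N-:4]c1ccc(Br)cc1.Cl[C:9]#[CH:2]>>C[N:1]1[N:5](C)[N:4](c2ccc(Br)cc2)[C:9](Cl)=[CH:2]1`. In the drawing, no bond has to break. N1-N5 drops to a single bond. C2-C9 is a triple bond in the alkyne and a double bond in the ring. N5-N4 is drawn as a single bond on both sides.

Now the atoms. N1, N5 and N4 form a chain of three nitrogens in the reactant. N1 and N5 each carry a methyl group. N5 bears the formal positive charge, and N4 bears the formal negative charge along with the bromophenyl group. On the alkyne, C9 carries the chlorine and C2 carries the hydrogen. In the drawn product those groups stay where they were, and no formal charge remains. C2 and C9 stay bonded to each other and bridge the two ends of the nitrogen chain, with N1 joined to C2 and N4 joined to C9, so the three nitrogens and the two alkyne carbons make a ring of five atoms. The step drawn here, read from left to right, is a 1,3-dipolar cycloaddition of an azimine to an alkyne.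

For planning, I want three plain things: where the top of the climb lies, how high it is, and what the step is worth in energy overall. Some ground rules for what comes next. Barriers are counted from the complex of the two partners; unless something else is named they are given in electronic energy, in the gas phase, at B3LYP-D3(BJ)/def2-SVP. By bond order is meant the Wiberg bond order in the IAO basis, by charge the IAO charge. Along the path the bonds change in one stage.

The atoms to watch are N1 and C2, and N4 and C9. At 2% of the stretch of the path in which the bonds change the electronic energy at B3LYP-D3(BJ)/def2-SVP in the gas phase is 9.3 kcal/mol above the complex of the two partners, with N1-C2 at 2.44 Å (bond order 0.08), N4-C9 at 2.70 Å (0.05).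

Where does the transition state lie? The transition state comes at 37% of the stretch of the path in which the bonds change. How far have the bonds come by that point? Judged by how far the bond changes have come at the transition state, 29% on average (under 40% early, over 60% late), the transition state is early; the per cent of the stretch says where it lies on the way, which is another measure. How high is the climb to it? The calculation has a barrier in electronic energy above the complex of the two partners at B3LYP-D3(BJ)/def2-SVP in the gas phase that comes to 17.8 kcal/mol. Beside it stands a barrier in electronic energy above the complex of the two partners at ωB97M-V/def2-TZVP//B3LYP-D3(BJ)/def2-SVP in the gas phase that comes to 20.3 kcal/mol.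

Back to N1 and C2, and to N4 and C9: at 37% of the stretch of the path in which the bonds change the electronic energy at B3LYP-D3(BJ)/def2-SVP in the gas phase is 17.8 kcal/mol above the complex of the two partners, with N1-C2 at 2.04 Å (bond order 0.39), N4-C9 at 2.31 Å (0.25). At 37% of that stretch the path is not yet at its end: the energy there lies 64.5 kcal/mol above the minimum at the product end of the path. The step has a -46.7 kcal/mol reaction energy in electronic energy between the minima at the two ends of the path at B3LYP-D3(BJ)/def2-SVP in the gas phase.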